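Let us take this slowly, and read the groups off the board before anything else: `Br[C:1]#[N+:3][O-:4].CC[C:9](C(F)F)=[O:6]>>CC[C@:9]1(C(F)F)[O:4][N:3]=[C:1](Br)[O:6]1`. On the left, C1 carries a bromine atom and a triple bond to N3, and N3 in turn carries O4; the formal positive charge stands on N3 and the formal negative charge on O4. The second molecule is a ketone. Its carbon, C9, is doubly bonded to O6 and carries an ethyl group and a difluoromethyl group.

Now the right-hand side. The bromine atom stays on C1, and both groups stay on C9. Two bonds form: the new bond C1-O6 and the new bond O4-C9. O6-C9 drops to a single bond, C1-N3 drops to a double bond, and the drawn product is a ring of five atoms, with C1 and C9 linked through O6 on one side and through O4 and N3 on the other. The step drawn here, read from left to right, is a 1,3-dipolar cycloaddition of a nitrile oxide to a carbonyl group.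

The saddle point, where the reacting atoms form a ring of five atoms, and the minima on both sides were optimised at B3LYP-D3(BJ)/def2-SVP. Every other level here is a single point on those geometries. So we have two questions for our levels. How high is the barrier at each of them? And how far do the numbers for this one saddle point differ from level to level?

Unless the sentence names something else, read every energy as electronic energy at B3LYP-D3(BJ)/def2-SVP in the gas phase and every barrier as measured from the separated molecules.

We begin at the geometry's own level, where the calculation has a barrier that comes to 7.2 kcal/mol in electronic energy above the separated molecules at B3LYP-D3(BJ)/def2-SVP in the gas phase. Next on the board we write a barrier that comes to 8.5 kcal/mol in electronic energy above the separated molecules at M06-2X/6-31G(d)//B3LYP-D3(BJ)/def2-SVP in the gas phase. Beside it, with a change of basis set, stands a barrier that comes to 12.8 kcal/mol in electronic energy above the separated molecules at M06-2X/def2-TZVP//B3LYP-D3(BJ)/def2-SVP in the gas phase.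

Now the other end of the path, the ring as drawn, in the same order of levels. We start with a reaction energy that comes to -38.0 kcal/mol in electronic energy between the separate, relaxed molecules of the two sides at B3LYP-D3(BJ)/def2-SVP in the gas phase. The next entry is a reaction energy that comes to -51.6 kcal/mol in electronic energy between the separate, relaxed molecules of the two sides at M06-2X/6-31G(d)//B3LYP-D3(BJ)/def2-SVP in the gas phase. Our list of reaction energies closes with a reaction energy that comes to -43.5 kcal/mol in electronic energy between the separate, relaxed molecules of the two sides at M06-2X/def2-TZVP//B3LYP-D3(BJ)/def2-SVP in the gas phase.

Back to the saddle point, and to the second question: each level now stands against the geometry's own level. Going from B3LYP-D3(BJ)/def2-SVP to M06-2X/6-31G(d)//B3LYP-D3(BJ)/def2-SVP, in electronic energy in the gas phase, raises the barrier, counted from the separated molecules, by 1.3 kcal/mol. And for the remaining level, going from B3LYP-D3(BJ)/def2-SVP to M06-2X/def2-TZVP//B3LYP-D3(BJ)/def2-SVP, in electronic energy in the gas phase, raises the barrier, counted from the separated molecules, by 5.6 kcal/mol.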